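Both reactions start from the same imine, `CC/[CH:3]=[N:2]/C`, and both build a ring of six atoms from it and a halogen-bearing diene. C3 bears the ethyl group and N2 the methyl group in both reactions. The fluoro reaction, with its reacting atoms labelled, is `F[C:9]([CH:6]=[CH2:1])=[CH2:8].CC/[CH:3]=[N:2]/C>>CC[C@@H:3]1[CH2:1][CH:6]=[C:9](F)[CH2:8][N:2]1C`. C1-C3 and C8-N2 form, and C3-N2 drops to a single bond. C6-C9 rises to a double bond, and C1-C6 and C9-C8 drop to single bonds. The bromo reaction uses the same labels.

The one change is the group on C9: fluorine in `[CH2:1]=[CH:6][C:9](=[CH2:8])F`, bromine in `[CH2:1]=[CH:6][C:9](=[CH2:8])Br`. C9 forms neither of the new bonds, but it stands next to C8, which gains the bond to N2. In the drawn products the halogen stays on C9, at one end of the new double bond. What does this exchange do to the barrier? Does C8-N2, beside the group, differ between the members? And does C1-C3, at the other end of the diene?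

The setting, unless another is named: electronic energy, ωB97M-V/def2-TZVP//B3LYP-D3(BJ)/def2-SVP, the gas phase, with a barrier measured from the separated molecules. In the calculation, from the bromo member to the fluoro member the barrier in electronic energy above the separated molecules at ωB97M-V/def2-TZVP//B3LYP-D3(BJ)/def2-SVP in the gas phase goes up by 3.8 kcal/mol, from 26.6 kcal/mol to 30.4 kcal/mol.

Both saddle points are endo, and in each the reacting atoms form a ring of six atoms. Bond orders are Wiberg bond orders in the IAO basis, at B3LYP-D3(BJ)/def2-SVP. For the position on the path, the transition state is central in both members. The new bond at C8, the neighbour of C9, is the place to begin: C8-N2 at the transition state of the bromo member, 2.02 Å, is shorter than that bond at the transition state of the fluoro member, 2.08 Å. At the other end of the diene stands the second new bond: C1-C3 at the transition state of the fluoro member, 2.17 Å, is shorter than that bond at the transition state of the bromo member, 2.24 Å. How evenly do the two bonds change? C8-N2 and C1-C3 are about equally far along at the transition state of the fluoro member. Across the pair, the two members are about the same in the share of its change in bond order that C1-C3 has made and the share of its change in bond order that C8-N2 has made, all at the transition state.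

The step ends in the rings `CC[C@@H]1CC=C(F)CN1C` and `CC[C@H]1CC=C(Br)CN1C`, and for these the reaction energy in electronic energy between the separate, relaxed molecules of the two sides at ωB97M-V/def2-TZVP//B3LYP-D3(BJ)/def2-SVP in the gas phase for the bromo member, -34.1 kcal/mol, is lower than that for the fluoro member, -31.7 kcal/mol. The geometries come with barriers of their own: the barrier in electronic energy above the separated molecules at B3LYP-D3(BJ)/def2-SVP in the gas phase for the fluoro member, 24.2 kcal/mol, is higher than that for the bromo member, 20.6 kcal/mol.

Does the length of a forming bond at the transition state go along with the barrier here?

In this pair the lower barrier in electronic energy above the separated molecules at ωB97M-V/def2-TZVP//B3LYP-D3(BJ)/def2-SVP in the gas phase goes with the longer C1-C3 distance at the transition state.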